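`C[Si](C)(C)/[C:7]([C:6](C)=[CH2:1])=[CH:2]/[CH3:4]`

Reading the drawn reactant first. C7 carries the trimethylsilyl group and sits between C6 and C2. C6 carries a methyl group and the methylene end C1. C2 carries one hydrogen and the methyl carbon C4, which holds H4. The reaction as drawn: `C[Si](C)(C)/[C:7]([C:6](C)=[CH2:1])=[CH:2]/[CH3:4]>>C[Si](C)(C)/[C:7](=[C:6](\C)[CH3:1])[CH:2]=[CH2:4]`. Bookkeeping from the two sides: H4-C1 forms and H4-C4 breaks. C4-C2 rises to a double bond, C7-C6 rises to a double bond, C2-C7 drops to a single bond and C6-C1 drops to a single bond.

The step drawn here, read from left to right, is a [1,5]-sigmatropic hydrogen shift.

The forecaster reasoned that the barrier would be set mainly by the cost of partly breaking a carbon-hydrogen bond while the framework flattened into a cyclic geometry. It expected the trimethylsilyl group and the methyl on C6 to lower the barrier slightly. The close approach of the hydrogen-donating methyl to C6 should cost a bit in return. On the reaction energy, the forecaster judged the total alkene substitution equal on both sides. It reasoned that concentrating substitution in one tetrasubstituted double bond would give a slight net stabilisation. The cis methyl next to the silyl-bearing carbon should also find relief, so the step was expected to run mildly downhill.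

Now the energies. Convention for these notes: what follows is electronic energy at ωB97M-V/def2-TZVP on geometries from B3LYP-D3(BJ)/def2-SVP in the gas phase, with each barrier counted from the reactant at its lowest located minimum, wherever nothing else is named. The climb to the saddle point comes to a barrier of 40.5 kcal/mol at ωB97M-V/def2-TZVP//B3LYP-D3(BJ)/def2-SVP in the gas phase, in electronic energy, above the reactant at its lowest located minimum. The blind forecast of 34.0 kcal/mol for the barrier in electronic energy above the reactant at its lowest located minimum at ωB97M-V/def2-TZVP//B3LYP-D3(BJ)/def2-SVP in the gas phase was 6.5 kcal/mol too low.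

Next kind of energy: with zero-point energy the same saddle point stands at a barrier of 37.9 kcal/mol at ωB97M-V/def2-TZVP//B3LYP-D3(BJ)/def2-SVP in the gas phase, in electronic energy with zero-point energy, above the reactant at its lowest located minimum. The enthalpy of activation is the difference in enthalpy between the saddle point and the reactant, with zero-point and thermal vibrational energy counted in. For the enthalpy the calculation has a barrier of 37.2 kcal/mol at ωB97M-V/def2-TZVP//B3LYP-D3(BJ)/def2-SVP in the gas phase, in enthalpy, above the reactant at its lowest located minimum. Harmonic free energy brings a barrier of 39.1 kcal/mol at ωB97M-V/def2-TZVP//B3LYP-D3(BJ)/def2-SVP in the gas phase, in free energy (harmonic, 1 atm), above the reactant at its lowest located minimum. Switching the standard state gives a barrier of 39.1 kcal/mol at ωB97M-V/def2-TZVP//B3LYP-D3(BJ)/def2-SVP in the gas phase, in free energy (harmonic, 1 M), above the reactant at its lowest located minimum. On to the low modes: the treatment after Grimme leaves a barrier of 38.8 kcal/mol at ωB97M-V/def2-TZVP//B3LYP-D3(BJ)/def2-SVP in the gas phase, in free energy (low modes after Grimme, 1 atm), above the reactant at its lowest located minimum. Its counterpart for the other standard state is a barrier of 38.8 kcal/mol at ωB97M-V/def2-TZVP//B3LYP-D3(BJ)/def2-SVP in the gas phase, in free energy (low modes after Grimme, 1 M), above the reactant at its lowest located minimum.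

Each of those counts from the lowest minimum of the reactant. The minimum at the reactant end of the path is a starting point of its own, and in electronic energy it carries a barrier of 40.4 kcal/mol at ωB97M-V/def2-TZVP//B3LYP-D3(BJ)/def2-SVP in the gas phase, in electronic energy, above the minimum at the reactant end of the path.

Where the step leads. The step lands on a 2.7 kcal/mol reaction energy at ωB97M-V/def2-TZVP//B3LYP-D3(BJ)/def2-SVP in the gas phase, in electronic energy, between the reactant and the product, each at its lowest located minimum. The blind forecast of -2.0 kcal/mol for the reaction energy in electronic energy between the reactant and the product, each at its lowest located minimum at ωB97M-V/def2-TZVP//B3LYP-D3(BJ)/def2-SVP in the gas phase was 4.7 kcal/mol too low. The path shows a 2.7 kcal/mol reaction energy at ωB97M-V/def2-TZVP//B3LYP-D3(BJ)/def2-SVP in the gas phase, in electronic energy, between the minima at the two ends of the path. The geometry level has a 2.6 kcal/mol reaction energy at B3LYP-D3(BJ)/def2-SVP in the gas phase, in electronic energy, between the minima at the two ends of the path.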